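A: On seeing `[NH2:5][c:3]1[cH:4][cH:7][nH]c1O` go to `[NH-:5][C:3]1=C(O)N[CH+:7][CH2:4]1`, the forecaster thought at once of a hydrogen shift inside one molecule. H5 leaves the amino nitrogen N5 and ends on the ring carbon C4.

B: Only C3 stands between those two atoms, as drawn. What did the forecaster make of that?

A: The forecaster pictured a four-centred arrangement of N5, C3, C4 and H5, with the hydrogen bridging across. It reasoned that the overlap would be poor in such a geometry, and that the hydrogen would be shared between two atoms that could not line up. A shift of this kind was expected to be costly in itself.

B: And the product? It is drawn with a negative nitrogen and a positive carbon.

A: The forecaster argued that the product would lie high, since the ring gives up its sextet and the charges are separated. It reasoned that no surroundings would be there to steady those charges. From a steep climb the forecaster inferred a late transition state. It expected the new bond to carbon to be close to its final length, and it expected the old bond to nitrogen to be clearly stretched. Both costs combined should give a high barrier, in the forecaster's view.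

B: Fair enough. Let us take the geometry before anything else. Where does H5 start?

A: On nitrogen, and the optimised structure has N5-H5 measuring 1.02 Å at the reactant end of the path.

B: How long is the bond to nitrogen at the saddle point?

A: There the calculation finds N5-H5 measuring 1.49 Å at the transition state. On this length, the forecast of 1.40 Å for N5-H5 came out 0.09 Å too short, which counts as a hit.

B: Now the other side of the bridge, the contact with C4.

A: The same structure shows C4-H5 measuring 1.39 Å. The forecast of 1.30 Å for C4-H5 came out 0.09 Å too short, which counts as a hit. For reference, the finished bond appears as C4-H5 measuring 1.10 Å at the product end of the path.

B: Is this really the saddle point of the hydrogen's motion?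

A: It carries a single imaginary frequency of 1939i cm-1. Within that mode, of the stretching of the two forming and breaking bonds in the imaginary mode, N5-H5 makes up 56%, and of the stretching of the two forming and breaking bonds in the imaginary mode, C4-H5 makes up 44%.

B: Lengths are one gauge. What do the bond orders say about how far the two bonds have come?

A: A word on definitions: charges are IAO charges and bond orders are Wiberg bond orders in the IAO basis, at B3LYP-D3(BJ)/def2-SVP. The bridge consists of C4-H5 with a bond order of 0.47 at the transition state and N5-H5 with a bond order of 0.38. Counted as progress, C4-H5 has made 51% of its change in bond order, while N5-H5 has made 60% of its change in bond order.

B: And the mean of the two?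

A: On average the two forming and breaking bonds stand at 55% of their change in bond order. The computed structure also has a synchronicity of 0.92 at the transition state, and the path has a single stage. Regarding the place of the saddle point along the path, the blind forecast that the transition state would be late does not hold: this is a central transition state.

B: Does the ring skeleton take part at that point?

A: The neighbouring bonds appear as N5-C3 with a bond order of 1.37 at the transition state and C7-C4 with a bond order of 1.21.

B: What about charge on the atom that receives the hydrogen?

A: The calculation assigns -0.23 e on C4 at the reactant end of the path and -0.35 e on C4 at the transition state.

B: Then the energies. Which convention applies?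

A: Throughout, energies are given in electronic energy at ωB97M-V/def2-TZVP//B3LYP-D3(BJ)/def2-SVP in the gas phase, unless something else is named, and a barrier is counted from the minimum at the reactant end of the path. Between the two ends, the calculation yields a reaction energy in electronic energy between the minima at the two ends of the path at ωB97M-V/def2-TZVP//B3LYP-D3(BJ)/def2-SVP in the gas phase that comes to 48.0 kcal/mol.

B: How high is the climb, and does the answer depend on the functional?

A: Two other treatments can be set down before the reference one. The geometry level itself has a barrier in electronic energy above the minimum at the reactant end of the path at B3LYP-D3(BJ)/def2-SVP in the gas phase that comes to 94.0 kcal/mol. A second functional comes with a barrier in electronic energy above the minimum at the reactant end of the path at M06-2X/def2-TZVP//B3LYP-D3(BJ)/def2-SVP in the gas phase that comes to 99.1 kcal/mol.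

B: And the reference value?

A: That is a barrier in electronic energy above the minimum at the reactant end of the path at ωB97M-V/def2-TZVP//B3LYP-D3(BJ)/def2-SVP in the gas phase that comes to 98.5 kcal/mol. As to the height, the blind forecast of 80.0 kcal/mol for the barrier in electronic energy above the minimum at the reactant end of the path at ωB97M-V/def2-TZVP//B3LYP-D3(BJ)/def2-SVP in the gas phase came out 18.5 kcal/mol too low.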